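Note to self on this step: `CC(=O)[CH:1]=[N+:3]=[N-:5].COC(OC)/[CH:8]=[CH:9]/C>>COC(OC)[C@H:8]1[C@@H:1](C(C)=O)[N:3]=[N:5][C@@H:9]1C`. On seeing these structures the forecaster thought that the acetyl group on C1 would withdraw electron density from the diazo unit.

The step drawn here, read from left to right, is a 1,3-dipolar cycloaddition of a diazo compound to an alkene.

Partner A is `CC(=O)[CH:1]=[N+:3]=[N-:5]`, which bears C1, N3 and N5, and partner B is `C/[CH:9]=[CH:8]/C(OC)OC`, which bears C8 and C9.

Reading the drawing first. In partner A, C1 carries the acetyl group and a hydrogen, and N5 is the terminal nitrogen. In partner B, C8 carries the carbon with the two methoxy groups and C9 carries a methyl group, and the double bond C8-C9 is drawn trans. C1-C8 forms and N5-C9 forms, so C1, N3, N5, C9 and C8 close a ring of five atoms. C1-N3 and C8-C9 each drop to a single bond. The ring in the product holds a double bond between N3 and N5.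

The forecaster expected the acetyl group to lower the nucleophilicity at C1 and to make N5 more electrophilic. The forecaster judged partner B a plain disubstituted alkene with no strong donor or acceptor on it. Neither partner was thought to be strongly polarized toward the other. The forecaster inferred that the orbital match would be moderate. The forecaster reasoned that the trans arrangement and the acetal carbon near C8 would add to the barrier. The forecaster inferred a single value for the barrier from these two points.

On the geometry the forecaster reasoned that the diazo carbon would be the softer and more polarizable terminus. C1 should overlap with the alkene better than N5 would, and C1-C8 should be the shorter forming bond while N5-C9 should trail it. The forecaster guessed a length for each of the two. The forecaster assumed that both distances would still stand above their final bond lengths and that the alkene would be only modestly pyramidalized, and it concluded that the transition state would be central.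

Now the saddle point itself. The optimised structure has C1-C8 at 2.27 Å at the transition state. The forecast of 2.22 Å for C1-C8 turned out 0.05 Å too short, which counts as a hit. The other forming bond stands at N5-C9 at 2.16 Å. The forecast of 2.45 Å for N5-C9 turned out 0.29 Å too long. The guess that C1-C8 would be the shorter forming bond does not hold: N5-C9 is the shorter of the two. For scale, the closed ring has C1-C8 at 1.56 Å at the product end of the path and N5-C9 at 1.49 Å.

Now the electrons in those bonds. The bond orders are of Wiberg's kind, in the IAO basis and the charges are IAO charges, at B3LYP-D3(BJ)/def2-SVP. The bond order of C1-C8 at the transition state, 0.34, and that of N5-C9, 0.35, are about the same. Around the ring the same point shows a C1-N3 bond order of 1.23 at the transition state, a C8-C9 bond order of 1.51 and an N3-N5 bond order of 2.26. How far have the forming bonds come? The two forming bonds have made 36% of their change in bond order on average, with a synchronicity of 1.00 at the transition state. The blind forecast that the transition state would be central does not hold: the saddle point is early. At the transition state, C1-C8 and N5-C9 are about equally far along, and the path has a single stage.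

That leaves the energy. What follows is electronic energy at ωB97M-V/def2-TZVP on geometries from B3LYP-D3(BJ)/def2-SVP in the gas phase, with each barrier counted from the separated molecules, wherever nothing else is named. On the frontier orbitals, the gap from the HOMO of partner A to the LUMO of partner B at B3LYP-D3(BJ)/def2-SVP, 7.2 eV, is larger than the gap from the HOMO of partner B to the LUMO of partner A at B3LYP-D3(BJ)/def2-SVP, 4.7 eV. On the cost of reshaping each partner, the electronic distortion energy of partner B at B3LYP-D3(BJ)/def2-SVP in the gas phase, 11.0 kcal/mol, is smaller than that of partner A, 24.8 kcal/mol. With the interaction term included, the 24.8 kcal/mol of electronic energy to distort partner A, the 11.0 kcal/mol of electronic energy to distort partner B and the electronic interaction energy of -23.6 kcal/mol between them add up to the barrier of 12.2 kcal/mol in electronic energy above the separated molecules at B3LYP-D3(BJ)/def2-SVP in the gas phase. The whole step carries a reaction energy of -35.0 kcal/mol at ωB97M-V/def2-TZVP//B3LYP-D3(BJ)/def2-SVP in the gas phase, in electronic energy, between the separate, relaxed molecules of the two sides. For the climb to the saddle point, the calculation lands on a 17.3 kcal/mol barrier at ωB97M-V/def2-TZVP//B3LYP-D3(BJ)/def2-SVP in the gas phase, in electronic energy, above the separated molecules. The blind forecast of 19.0 kcal/mol for the barrier in electronic energy above the separated molecules at ωB97M-V/def2-TZVP//B3LYP-D3(BJ)/def2-SVP in the gas phase turned out 1.7 kcal/mol too high, which counts as a hit.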